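`COc1ccc([C:2]2=[C:7](C(F)(F)F)[CH2:3][O:4][C:9](=O)[CH2:1]2)cc1`

A para-methoxyphenyl group stands on C2 and a trifluoromethyl group on C7, and these two carbons share the one carbon-carbon double bond of the ring in the reactant, `COc1ccc([C:2]2=[C:7](C(F)(F)F)[CH2:3][O:4][C:9](=O)[CH2:1]2)cc1`. Next to C7 lies the methylene carbon C3, which carries the ring oxygen O4. Next to C2 lies the methylene carbon C1, which is joined to the carbonyl carbon C9. C9 is bonded to O4 as well and also bears the carbonyl oxygen, which stands outside the ring and has no label. Read around the molecule, the ring has six members, five carbons and one oxygen, with an ester link built into it. The methoxy group on the benzene ring stands para to the bond that joins this ring to the six-membered ring.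

In the reaction, `COc1ccc([C:2]2=[C:7](C(F)(F)F)[CH2:3][O:4][C:9](=O)[CH2:1]2)cc1>>COc1ccc([C:2]([C:7](C(F)(F)F)=[CH2:3])=[CH2:1])cc1.O=[C:9]=[O:4]`, two ring bonds break in the same step: C1-C9 breaks, and C3-O4 breaks. The ring is thereby opened at two places, so the reactant splits into two molecules. C9 leaves with O4 and the carbonyl oxygen as carbon dioxide, `O=[C:9]=[O:4]`. Here O4-C9 rises to a double bond. In the remaining four-carbon chain, C1-C2 rises to a double bond, C7-C3 rises to a double bond, and C2-C7 drops to a single bond. The organic product is the open-chain diene `[CH2:1]=[C:2]([C:7](=[CH2:3])C(F)(F)F)c1ccc(OC)cc1`, with its carbons in the order C1, C2, C7, C3. C1 and C3 are its two methylene ends, and each keeps both of its hydrogens. The para-methoxyphenyl group stays on C2 and the trifluoromethyl group stays on C7, so the two groups occupy the inner carbons of the diene, on neighbouring atoms as in the reactant. 38 reactions that we have computed ourselves make up a card of this reaction's class: each, as drawn, a retro-hetero-Diels-Alder loss of carbon dioxide from a 3,6-dihydro-2-pyranone to a diene, each with a path that joins its two ends; all of them start from a 3,6-dihydro-2-pyranone with groups at positions 4 and 5, and have an aryl or hetaryl group as their varied group. The level is ωB97M-V/def2-TZVP//B3LYP-D3(BJ)/def2-SVP in the gas phase, the energies are electronic, and a barrier counts from the minimum at the reactant end of the path. On the card the middle eight tenths of the barriers run from 43.0 kcal/mol to 48.5 kcal/mol, around a median of 44.5 kcal/mol. As an estimate for a member left out, the median of the others has a mean absolute error of 1.7 kcal/mol; for 71% of the members it lies within two kcal/mol. Left out in its turn, this reaction is given 44.6 kcal/mol. Its calculated barrier is 42.8 kcal/mol. This barrier lies under the lower end of the span in which eight of ten of the card's barriers lie. At 1.8 kcal/mol too high, the estimate's miss is about as large as the card's mean error of 1.7 kcal/mol. At the saddle point, for C1-C9 eight of ten of the card's reactions have 1.70 Å to 1.78 Å, the card estimates 1.75 Å, and the calculation gives 1.73 Å; for C3-O4 eight of ten of the card's reactions have 2.17 Å to 2.25 Å, the card estimates 2.22 Å, and the calculation gives 2.25 Å. Judged by how far the bond changes have come, the transition state is central.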